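Here is what stands on the board: `C1C[C:5]([CH:3]=[CH2:9])=[CH:8]C1.C[C:6]#[C:4]C#N>>C[C:6]1=[C:4](C#N)[C@H:8]2CCC[C:5]2=[CH:3][CH2:9]1`. Read the reacting atoms one by one. C4 carries the cyano group and C6 carries a methyl group, and these two share the triple bond. On the other partner, C9 is a bare methylene end attached to C3, C8 is a ring carbon with one hydrogen, and C5 is the ring carbon that bears the vinyl group. That ring has five atoms and stays intact.

As drawn, from left to right, this step is a Diels-Alder reaction with an alkyne as the dienophile.

What has to happen? Two bonds form, C9-C6 and C8-C4, and the reacting atoms form a ring of six atoms. C3-C5 rises to a double bond. C9-C3 drops to a single bond, C5-C8 drops to a single bond, and C6-C4 goes from triple to double.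

Now the question for today: how high is the barrier of this step? And when somebody quotes you one number, which number is it? Everything that comes now belongs to one and the same saddle point. You need one thing in hand, and that is the setting, unless another is named: electronic energy, ωB97M-V/def2-TZVP//B3LYP-D3(BJ)/def2-SVP, the gas phase, with a barrier measured from the separated molecules. In that setting the saddle point stands at a 21.9 kcal/mol barrier at ωB97M-V/def2-TZVP//B3LYP-D3(BJ)/def2-SVP in the gas phase, in electronic energy, above the separated molecules.

Is that the number to carry home? Change the kind of energy, step by step, and watch. With zero-point energy the same saddle point sits at a 23.2 kcal/mol barrier at ωB97M-V/def2-TZVP//B3LYP-D3(BJ)/def2-SVP in the gas phase, in electronic energy with zero-point energy, above the separated molecules. Move on to enthalpy and you find a 22.5 kcal/mol barrier at ωB97M-V/def2-TZVP//B3LYP-D3(BJ)/def2-SVP in the gas phase, in enthalpy, above the separated molecules.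

The free energy of activation is the free-energy difference between the saddle point and the separated reactants at a stated temperature and standard state, the quantity that enters the rate constant of transition state theory. For this step the calculation gives a 35.3 kcal/mol barrier at ωB97M-V/def2-TZVP//B3LYP-D3(BJ)/def2-SVP in the gas phase, in free energy (harmonic, 1 atm), above the separated molecules. On the geometry's own level, the same change looks like this: at B3LYP-D3(BJ)/def2-SVP in the gas phase, free energy (harmonic, 1 atm) in place of electronic energy raises the barrier, counted from the separated molecules, by 13.4 kcal/mol.

What about the low modes? Handle them after Grimme and you arrive at a 35.8 kcal/mol barrier at ωB97M-V/def2-TZVP//B3LYP-D3(BJ)/def2-SVP in the gas phase, in free energy (low modes after Grimme, 1 atm), above the separated molecules. And the standard state? Switch it, and the harmonic treatment comes to a 33.4 kcal/mol barrier at ωB97M-V/def2-TZVP//B3LYP-D3(BJ)/def2-SVP in the gas phase, in free energy (harmonic, 1 M), above the separated molecules, while the Grimme treatment comes to a 33.9 kcal/mol barrier at ωB97M-V/def2-TZVP//B3LYP-D3(BJ)/def2-SVP in the gas phase, in free energy (low modes after Grimme, 1 M), above the separated molecules.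

Now keep the geometries and change the method. On the geometries optimised at B3LYP-D3(BJ)/def2-SVP, the saddle point's and those of the minima on both sides, the barrier in electronic energy above the separated molecules in the gas phase comes to 14.7 kcal/mol at B3LYP-D3(BJ)/def2-SVP, 22.9 kcal/mol at B3LYP/6-31G(d), 13.6 kcal/mol at B3LYP-D3(BJ)/6-31G(d), 20.4 kcal/mol at M06-2X/6-311+G(d,p) and 21.9 kcal/mol at ωB97M-V/def2-TZVP. Compare each with the geometry's own level. First, in electronic energy in the gas phase, the change from B3LYP-D3(BJ)/def2-SVP to B3LYP/6-31G(d)//B3LYP-D3(BJ)/def2-SVP raises the barrier, counted from the separated molecules, by 8.2 kcal/mol. Next, in electronic energy in the gas phase, the change from B3LYP-D3(BJ)/def2-SVP to B3LYP-D3(BJ)/6-31G(d)//B3LYP-D3(BJ)/def2-SVP lowers the barrier, counted from the separated molecules, by 1.1 kcal/mol. And finally, in electronic energy in the gas phase, the change from B3LYP-D3(BJ)/def2-SVP to M06-2X/6-311+G(d,p)//B3LYP-D3(BJ)/def2-SVP raises the barrier, counted from the separated molecules, by 5.7 kcal/mol.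

Last, the medium: what does a continuum around the molecules do to the saddle point? Going from the gas phase to a conductor-like polarizable continuum model of acetonitrile at B3LYP-D3(BJ)/def2-SVP, in electronic energy, moves the barrier, counted from the separated molecules, by 0.1 kcal/mol: the two values count as about the same. Beside it, going from the gas phase to the SMD (solvation model based on density) continuum model of acetonitrile at B3LYP-D3(BJ)/def2-SVP, in electronic energy, moves the barrier, counted from the separated molecules, by 0.2 kcal/mol: the two values count as about the same. With the other solvent, going from the gas phase to a conductor-like polarizable continuum model of toluene at B3LYP-D3(BJ)/def2-SVP, in electronic energy, moves the barrier, counted from the separated molecules, by 0.1 kcal/mol: the two values count as about the same. And with its second model, going from the gas phase to the SMD (solvation model based on density) continuum model of toluene at B3LYP-D3(BJ)/def2-SVP, in electronic energy, moves the barrier, counted from the separated molecules, by 0.9 kcal/mol: the two values count as about the same.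

Where does the step lead, then, on the way to `CC1=C(C#N)[C@H]2CCCC2=CC1`? The path ends in a -57.7 kcal/mol reaction energy at B3LYP-D3(BJ)/def2-SVP in the gas phase, in electronic energy, between the minima at the two ends of the path. The step closes with a -60.5 kcal/mol reaction energy at ωB97M-V/def2-TZVP//B3LYP-D3(BJ)/def2-SVP in the gas phase, in electronic energy, between the minima at the two ends of the path.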